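Which groups sit on the reacting atoms of `CC(=O)[C:6]1=[CH:4][C:7](=O)[C@@H:8]1[Si](C)(C)C>>CC(=O)/[C:6]([CH:4]=[C:7]=O)=[CH:8]\[Si](C)(C)C`? An acetyl group stands on C6, a trimethylsilyl group and one hydrogen stand on C8, and C7 bears the ring carbonyl oxygen. C4 carries one hydrogen and lies between C6 and C7. Comparing the two sides, C7-C8 breaks, C7-C4 rises to a double bond, C6-C8 rises to a double bond, and C4-C6 drops to a single bond. As drawn, from left to right, this step is an electrocyclic ring opening of a cyclobutenone to a vinylketene.

What might the structures alone say about the climb? The forecaster reasoned that the acetyl group on C6 would lend some conjugation to the developing ketene system. It thought that the silyl group on C8 would rotate outward, and that this direction would be the easy one. And what of the balance between the two ends? The forecaster reasoned that opening the ring would be a gain, but that trading the ring carbonyl for a ketene would be costly. It thought that the acetyl conjugation would help somewhat. The forecaster expected the opening to be uphill.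

Before any figure can mean anything, its terms have to be fixed. Barriers are counted from the reactant at its lowest located minimum; unless something else is named they are given in electronic energy, in the gas phase, at ωB97M-V/def2-TZVP//B3LYP-D3(BJ)/def2-SVP. For the saddle point the calculation finds a barrier in electronic energy above the reactant at its lowest located minimum at ωB97M-V/def2-TZVP//B3LYP-D3(BJ)/def2-SVP in the gas phase that comes to 28.2 kcal/mol. The blind forecast of 27.0 kcal/mol for the barrier in electronic energy above the reactant at its lowest located minimum at ωB97M-V/def2-TZVP//B3LYP-D3(BJ)/def2-SVP in the gas phase came out 1.2 kcal/mol too low, which counts as a hit.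

Is that the figure to quote, though? Zero-point energy brings a barrier in electronic energy with zero-point energy above the reactant at its lowest located minimum at ωB97M-V/def2-TZVP//B3LYP-D3(BJ)/def2-SVP in the gas phase that comes to 26.6 kcal/mol. Enthalpy stands beside it as a barrier in enthalpy above the reactant at its lowest located minimum at ωB97M-V/def2-TZVP//B3LYP-D3(BJ)/def2-SVP in the gas phase that comes to 26.6 kcal/mol. The free energy of activation is the gap in free energy between the saddle point and the reactant, the quantity that fixes the rate of crossing. For that quantity the calculation gives a barrier in free energy (harmonic, 1 atm) above the reactant at its lowest located minimum at ωB97M-V/def2-TZVP//B3LYP-D3(BJ)/def2-SVP in the gas phase that comes to 26.9 kcal/mol. Treating the low modes after Grimme yields a barrier in free energy (low modes after Grimme, 1 atm) above the reactant at its lowest located minimum at ωB97M-V/def2-TZVP//B3LYP-D3(BJ)/def2-SVP in the gas phase that comes to 26.8 kcal/mol. What does the standard state do? Changing it yields a barrier in free energy (harmonic, 1 M) above the reactant at its lowest located minimum at ωB97M-V/def2-TZVP//B3LYP-D3(BJ)/def2-SVP in the gas phase that comes to 26.9 kcal/mol. Its partner with the low modes after Grimme is a barrier in free energy (low modes after Grimme, 1 M) above the reactant at its lowest located minimum at ωB97M-V/def2-TZVP//B3LYP-D3(BJ)/def2-SVP in the gas phase that comes to 26.8 kcal/mol.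

And what if the geometries stay and only the level changes? With the saddle point and the minima on both sides kept as optimised at B3LYP-D3(BJ)/def2-SVP, the barrier in electronic energy above the reactant at its lowest located minimum in the gas phase comes to 24.8 kcal/mol at B3LYP-D3(BJ)/def2-SVP, 25.3 kcal/mol at B3LYP/6-31G(d), 27.7 kcal/mol at M06-2X/6-311+G(d,p), 28.7 kcal/mol at M06-2X/6-31G(d) and 28.2 kcal/mol at ωB97M-V/def2-TZVP. Each alternative can then be held up to the level that made the geometries. First, set against B3LYP-D3(BJ)/def2-SVP, B3LYP/6-31G(d)//B3LYP-D3(BJ)/def2-SVP moves the barrier, counted from the reactant at its lowest located minimum, by 0.5 kcal/mol, which counts as about the same, both in electronic energy in the gas phase. Next, set against B3LYP-D3(BJ)/def2-SVP, M06-2X/6-31G(d)//B3LYP-D3(BJ)/def2-SVP raises the barrier, counted from the reactant at its lowest located minimum, by 3.9 kcal/mol, both in electronic energy in the gas phase. Likewise, set against B3LYP-D3(BJ)/def2-SVP, M06-2X/6-311+G(d,p)//B3LYP-D3(BJ)/def2-SVP raises the barrier, counted from the reactant at its lowest located minimum, by 2.8 kcal/mol, both in electronic energy in the gas phase.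

Where does the step lead? The calculation reports a reaction energy of -2.0 kcal/mol in electronic energy between the minima at the two ends of the path at B3LYP-D3(BJ)/def2-SVP in the gas phase. It reports a reaction energy of 0.0 kcal/mol in electronic energy between the minima at the two ends of the path at ωB97M-V/def2-TZVP//B3LYP-D3(BJ)/def2-SVP in the gas phase. It also arrives at a reaction energy of 0.0 kcal/mol in electronic energy between the separate, relaxed molecules of the two sides at ωB97M-V/def2-TZVP//B3LYP-D3(BJ)/def2-SVP in the gas phase. The blind forecast of 3.0 kcal/mol for the reaction energy in electronic energy between the separate, relaxed molecules of the two sides at ωB97M-V/def2-TZVP//B3LYP-D3(BJ)/def2-SVP in the gas phase came out 3.0 kcal/mol too high.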